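Two bonds are at stake in `CC/[N:6]=[CH:3]/[N:7](C)[C:1](C)=O>>CC[N:6](/[CH:3]=[N:7]/C)[C:1](C)=O`: C1-N6 has to form and C1-N7 has to break.

As drawn, from left to right, this step is a 1,3-shift of an acyl group between the two nitrogens of an amidine.

What does the reactant hold at each reacting atom? N7 carries three groups, all by single bonds: a methyl group, C3 and the acetyl carbon C1. N6 carries two neighbours, an ethyl group by a single bond and C3 by a double bond. C3 stands between the two nitrogens and bears one hydrogen. C1 bears a methyl group, a double-bonded oxygen and N7. Neither side of the reaction has a formal charge on any atom.

Which atom receives C1? It is N6, the nitrogen that bears no acyl group as drawn and the one joined to C3 by the double bond.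

What becomes of the bonds at C3? N7 loses its bond to C1 and N6 takes one on, so each nitrogen has to settle its count of bonds through C3. N7-C3 rises to a double bond. C3-N6 drops to a single bond. C3 stays joined to both nitrogens and keeps its hydrogen, so these two bonds change in order alone.

What stays where it is? The ethyl group remains on N6 and the methyl group remains on N7. C1 keeps its oxygen and its methyl group, so the acetyl group changes its nitrogen and stays whole.

What is new in the product, `CC[N:6](/[CH:3]=[N:7]/C)[C:1](C)=O`? Its new bonds are C1-N6 and the double bond between N7 and C3. N6 now bears the acetyl group, the ethyl group and C3, and N7 bears the methyl group and C3.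

B3LYP-D3(BJ)/def2-SVP for energies, geometries and harmonic frequencies alike, an ideal gas at 298.15 K and 1 atm; in this class one molecule passes through the saddle point, and barriers count from the reactant at its lowest located minimum.

From electronic to Gibbs free energy a barrier adds three changes: zero-point energy, thermal enthalpy, and entropy times minus the temperature.

The barrier goes from 40.8 kcal/mol in electronic energy to 39.2 kcal/mol in free energy: by -1.6 kcal/mol.

In the 59 reactions counted for this class the median correction is -1.3 kcal/mol, four in five from -2.1 kcal/mol to -0.5 kcal/mol; here it lies inside that range.

For a further reaction of the class: its electronic barrier less 1.3 kcal/mol, margin 0.8 kcal/mol: enough in at least four of five counted reactions.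

What the median correction gives here, 39.5 kcal/mol, misses the computed 39.2 kcal/mol by 0.3 kcal/mol: inside the margin.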